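In `Fc1ccccc1[C:7]#[N+:3][S-:8].C1CC1[C:2]#[CH:1]>>Fc1ccccc1-[c:7]1[n:3][s:8][cH:1][c:2]1C1CC1` the bonds to be made are C7-C2 and S8-C1, and none is broken outright. As drawn, from left to right, this step is a 1,3-dipolar cycloaddition of a nitrile sulfide to an alkyne. The nitrile sulfide is `Fc1ccccc1[C:7]#[N+:3][S-:8]`. Its reacting chain runs C7, N3, S8: C7 is joined to N3 by a triple bond, N3 carries a formal positive charge, and S8, bonded to N3 and to nothing else, carries a formal negative charge. Beyond the chain, C7 bears a benzene ring with a fluorine on the ring carbon next to the point of attachment. The alkyne is `[CH:1]#[C:2]C1CC1`, a terminal alkyne: C2 and C1 are joined by a triple bond, C1 bears one hydrogen, and C2 bears a cyclopropyl group, a three-membered carbon ring that takes no part in the bond changes as drawn. The pairing as drawn joins C7 to the alkyne carbon with the cyclopropyl group and S8 to the alkyne carbon with the hydrogen. C7-N3 and C2-C1 each start as triple bonds and give up that triple character, staying in place as ring bonds. The nitrogen-sulfur bond stays in place as well, and the product is drawn with no formal charge on N3 or S8. The product `Fc1ccccc1-[c:7]1[n:3][s:8][cH:1][c:2]1C1CC1` has a new five-membered ring of C7, N3, S8, C1 and C2. In it C7 bears the fluorinated benzene ring, C2 the cyclopropyl group and C1 its hydrogen, and S8 sits between N3 and C1. Barriers from the separated molecules, in electronic energy, in the gas phase, on geometries optimised at B3LYP-D3(BJ)/def2-SVP. At M06-2X/def2-TZVP this step's barrier is 13.9 kcal/mol, at ωB97M-V/def2-TZVP 11.4 kcal/mol: a move by -2.5 kcal/mol. The 298 steps of its class computed alike show -1.8 kcal/mol in the median for that change, eight of ten between -2.5 kcal/mol and -1.2 kcal/mol: this step lies at the lower edge of that span. For a next step of this class computed alike: add the class's median to the barrier at M06-2X/def2-TZVP and allow for 0.7 kcal/mol: so near the sum came to the barrier at ωB97M-V/def2-TZVP in eight of ten or more of these steps. This step's own sum, 12.1 kcal/mol, misses its barrier at ωB97M-V/def2-TZVP by 0.7 kcal/mol: within the allowance.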